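`C[NH:2][CH:9](C)[NH:6][CH3:4]`

Bonds to make and break, by label, are C4-N2, C4-N6 and C9-N2, in this reaction: `C[NH:2][CH:9](C)[NH:6][CH3:4]>>[H]/[N:6]=[CH:9]\C.C[NH:2][CH3:4]`. A carbon-nitrogen bond forms, two carbon-nitrogen bonds break and a carbon-nitrogen single bond becomes a double bond: this pattern the step shares with the other members of its class, steps that start from one molecule, all from a public data set, all recomputed at one level. In the steps of one class the same bonds change and the same ones share an atom; the members have at most 10 non-hydrogen atoms.

Start with the reactant, `C[NH:2][CH:9](C)[NH:6][CH3:4]`: one open-chain molecule of six non-hydrogen atoms, four carbons and two nitrogens, with N2 and N6 both bonded to C9. C9 also bears a hydrogen and a methyl group. N2 bears a hydrogen and an unlabelled methyl group. N6 bears a hydrogen and the methyl carbon C4. Strip the labels and N2 and N6 are alike, each a methylamino group on C9, so the drawing alone singles out neither nitrogen. C4 changes partner: C4-N6 breaks and C4-N2 forms. At C9, C9-N2 breaks and C9-N6 rises to a double bond. At the saddle point the reacting atoms C4, N2, C9 and N6 form a ring of four atoms. One molecule gives two: `[H]/[N:6]=[CH:9]\C`, an imine in which N6 bears just its hydrogen beside C9, and `C[NH:2][CH3:4]`, dimethylamine, in which N2 bears C4, the unlabelled methyl group and its hydrogen.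

The two barriers are taken from the minimum at the reactant end of the path; one level serves throughout, B3LYP-D3(BJ)/def2-SVP in the gas phase, for geometries and harmonic frequencies too; in this class one molecule passes through the saddle point. To the electronic barrier is added the change in zero-point energy, the energy that a molecule's vibrations keep even at absolute zero. The electronic barrier of this step, 88.2 kcal/mol, becomes 85.2 kcal/mol with zero-point energy: the correction amounts to -3.0 kcal/mol. 156 steps of the class are counted: their median correction is -2.5 kcal/mol, and four of five run from -3.6 kcal/mol to -1.6 kcal/mol; this step's correction lies inside that range. The rule to carry over: electronic barrier less 2.5 kcal/mol gives the barrier with zero-point energy, within 1.1 kcal/mol for at least four in five counted steps. What the median correction gives here, 85.7 kcal/mol, misses the computed 85.2 kcal/mol by 0.5 kcal/mol: inside the margin.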